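`C[c:1]1[n:8][n:5][n:7](-c2ccc(C3CCC3)cc2)[n:2]1`

Start with two bonds, C1-N8 and N7-N5, and keep your eye on them in the reaction as drawn: `C[c:1]1[n:8][n:5][n:7](-c2ccc(C3CCC3)cc2)[n:2]1>>C[C:1]#[N+:2][N-:7]c1ccc(C2CCC2)cc1.[N:8]#[N:5]`. As drawn, from left to right, this step is a loss of dinitrogen from a 2,5-disubstituted tetrazole to a nitrile imine.

What do you have on the left? You have a five-membered ring of four nitrogens and one carbon. Walk round it: C1, N8, N5, N7, N2, and back to C1. Which ring atoms carry something? Two of them. C1 bears a methyl group. N7 bears a phenyl ring, and that phenyl ring has a cyclobutyl group at the position para to N7. The three other ring atoms, N8, N5 and N2, bear no substituent. Look at where the two substituted atoms stand: on one side of the ring, N2 alone lies between C1 and N7; on the other side, the pair N8 and N5 lies between them.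

Now for the changes. C1-N8 breaks and N7-N5 breaks. Which atoms leave? Those two cuts free the pair N8 and N5 from the ring, and you get one small molecule, `[N:8]#[N:5]`, with a triple bond between N5 and N8. What stays behind? You are left with an open chain, `C[C:1]#[N+:2][N-:7]c1ccc(C2CCC2)cc1`. In it, C1 still bears the methyl group and is triply bonded to N2, which carries a formal positive charge. N7 keeps the phenyl ring and carries a formal negative charge. The methyl group, the phenyl ring and the cyclobutyl ring stand as drawn on both sides of the arrow.

Counted from the reactant at its lowest located minimum: electronic energies, gas phase, geometries from B3LYP-D3(BJ)/def2-SVP throughout. This step's barrier is 39.5 kcal/mol at B3LYP-D3(BJ)/def2-SVP and 47.4 kcal/mol at ωB97M-V/def2-TZVP: it moves by +7.9 kcal/mol. For that change the class's median is +7.9 kcal/mol over 125 steps computed alike; eight of ten lie between +6.8 kcal/mol and +9.0 kcal/mol; this step lies inside that span. Add the class's median to a barrier at B3LYP-D3(BJ)/def2-SVP: in eight of ten or more of these steps the sum lay within 1.1 kcal/mol of the barrier at ωB97M-V/def2-TZVP; on a next step of the class allow for as much. On this step itself 39.5 kcal/mol with the median added gives 47.4 kcal/mol, 0.0 kcal/mol from the 47.4 kcal/mol at ωB97M-V/def2-TZVP: within that allowance.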